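How high is the barrier of this step, and what does that number mean?

Start with the drawing: `F[C:6]1=[C:4](c2cccnc2)[O:5][C:2](=[O:1])[C:10]1=[O:8]>>[O+:1]#[C-:2].F[C:6]([C:4](c1cccnc1)=[O:5])=[C:10]=[O:8]`. The reactant is a five-membered ring. C2 carries the double-bonded oxygen O1 and stands between the ring oxygen O5 and C10. C10 carries O8, and its other neighbour, C6, carries the fluorine. C4 is bonded to O5 and C6 and bears the pyridine ring.

As drawn, from left to right, this step is a loss of carbon monoxide from a furan-2,3-dione to an alpha-oxoketene.

Two bonds break, O5-C2 and C2-C10, and C2 leaves with O1. On the way, O5-C4 rises to a double bond, C6-C4 drops to a single bond, C10-C6 rises to a double bond and O1-C2 rises to a triple bond.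

The forecaster reasoned that the transition state could spread its charge over the developing ketene and the conjugated system out to the pyridine ring. The forecaster judged that the fluorine would help only slightly. For the overall energy, the forecaster reasoned that forming carbon monoxide would favour the products. The forecaster argued that the reactive ketene with its fluorine would work against them, and it expected the step to end above the reactant.

Numbers need a convention: the level is ωB97M-V/def2-TZVP//B3LYP-D3(BJ)/def2-SVP in the gas phase, the energies are given in electronic energy and a barrier is counted from the reactant at its lowest located minimum, unless something else is named. The calculation places the saddle point at a barrier of 32.8 kcal/mol at ωB97M-V/def2-TZVP//B3LYP-D3(BJ)/def2-SVP in the gas phase, in electronic energy, above the reactant at its lowest located minimum.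

The blind forecast of 36.0 kcal/mol for the barrier in electronic energy above the reactant at its lowest located minimum at ωB97M-V/def2-TZVP//B3LYP-D3(BJ)/def2-SVP in the gas phase came out 3.2 kcal/mol too high.

Now keep that saddle point and change the kind of energy. With zero-point energy, the step has a barrier of 29.6 kcal/mol at ωB97M-V/def2-TZVP//B3LYP-D3(BJ)/def2-SVP in the gas phase, in electronic energy with zero-point energy, above the reactant at its lowest located minimum. Next comes a barrier of 30.5 kcal/mol at ωB97M-V/def2-TZVP//B3LYP-D3(BJ)/def2-SVP in the gas phase, in enthalpy, above the reactant at its lowest located minimum. The free energy gives a barrier of 28.1 kcal/mol at ωB97M-V/def2-TZVP//B3LYP-D3(BJ)/def2-SVP in the gas phase, in free energy (harmonic, 1 atm), above the reactant at its lowest located minimum. Treating the low modes separately yields a barrier of 28.6 kcal/mol at ωB97M-V/def2-TZVP//B3LYP-D3(BJ)/def2-SVP in the gas phase, in free energy (low modes after Grimme, 1 atm), above the reactant at its lowest located minimum.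

For a dissolved molecule, the standard state of its free energy is the reference concentration at which that molecule is counted. Changing the standard state gives a barrier of 28.1 kcal/mol at ωB97M-V/def2-TZVP//B3LYP-D3(BJ)/def2-SVP in the gas phase, in free energy (harmonic, 1 M), above the reactant at its lowest located minimum.

Turning to the level of theory, on the geometries optimised at B3LYP-D3(BJ)/def2-SVP, the saddle point's and those of the minima on both sides, the barrier in electronic energy above the reactant at its lowest located minimum in the gas phase comes to 35.3 kcal/mol at B3LYP-D3(BJ)/def2-SVP, 34.0 kcal/mol at B3LYP/6-31G(d), 33.8 kcal/mol at B3LYP-D3(BJ)/6-31G(d), 35.8 kcal/mol at ωB97X-D/def2-TZVP and 32.8 kcal/mol at ωB97M-V/def2-TZVP.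

Solvent comes at the end of this survey: the barrier, counted from the reactant at its lowest located minimum, rises by 2.9 kcal/mol on the way from the gas phase into a conductor-like polarizable continuum model of acetonitrile, at B3LYP-D3(BJ)/def2-SVP, in electronic energy.

That leaves the destination of the step. The step costs a 21.1 kcal/mol reaction energy at ωB97M-V/def2-TZVP//B3LYP-D3(BJ)/def2-SVP in the gas phase, in electronic energy, between the minima at the two ends of the path.

The blind forecast of 8.0 kcal/mol for the reaction energy in electronic energy between the separate, relaxed molecules of the two sides at ωB97M-V/def2-TZVP//B3LYP-D3(BJ)/def2-SVP in the gas phase came out 14.8 kcal/mol too low.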